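Let us begin with what the forecaster could see, and what it could not. It saw the two drawn structures, the reactant `C[O:8][C:6](=O)[C@@H:1](C)[O:4]O` and the product `C[O:8][C@@H:1](C)[C:6](=O)[O:4]O`, the list of bonds that change, and the method to be used. It saw no number from the calculation.

What do the drawings say? In the reactant the hydroperoxy oxygen O4 sits on C1, and the methoxy oxygen O8 sits on the carbonyl carbon C6. In the product the two oxygens have changed places. So C1-O8 forms and C6-O4 forms, while C1-O4 breaks and C6-O8 breaks. C1 and C6 are neighbours in both drawings, and the four reacting atoms make a ring of four at the transition state.

How did the forecaster reason from there? The forecaster pictured two oxygens bridging both carbons at once through weak partial bonds in a tight four-membered ring. It reasoned that the carbonyl group would give up conjugation with the methoxy oxygen as C6 turned toward a tetrahedral centre. The forecaster judged that the substituents would do little to help, and it thought the methoxy oxygen a poor nucleophile while tied to the ester carbonyl. A high barrier was therefore expected. The forecaster thought the two sides of comparable stability, and it reasoned that a roughly thermoneutral, symmetric-looking exchange should have a central transition state with both new bonds about equally made. The forecaster expected the new bond at C1 to be slightly the longer of the two forming bonds, since it judged C6 the more electrophilic carbon.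

Now to the calculation, and the geometry comes before any energy. What does the ring look like at the saddle point? The calculation gives 2.21 Å for C1-O8 and 1.54 Å for C6-O4 and 2.26 Å for C1-O4 and 1.47 Å for C6-O8 at the transition state. Set the two forming bonds side by side: C1-O8 at the transition state, 2.21 Å, is longer than C6-O4, 1.54 Å. For the two breaking bonds, C6-O8 at the transition state, 1.47 Å, is shorter than C1-O4, 2.26 Å.

Distances are one measure; you also want the share of its change that each bond has made. A word on definitions: bond orders are Wiberg bond orders in the IAO basis and charges are IAO charges, at B3LYP-D3(BJ)/def2-SVP on the data set's geometries. On the bonds at C1: C1-O4 has made 83% of its change in bond order at the transition state, and C1-O8 has made 25% of its change in bond order. On the bonds at C6: C6-O4 has made 65% of its change in bond order, and C6-O8 has made 29% of its change in bond order. The two new bonds are thus less equally made than the forecaster expected, with C6-O4 ahead of C1-O8. And across all four? In the calculation the four forming and breaking bonds have made 51% of their change in bond order on average, and it gives a synchronicity of 0.69 at the transition state.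

How high is the saddle point? Before the energies, the convention: what follows is electronic energy at B3LYP-D3/TZVP in the gas phase wherever nothing else is named, with each barrier counted from the reactant as the data set optimised it on its own. The saddle point and the energies, at B3LYP-D3/TZVP, come from the RGD1 data set, which assigned the saddle point to this reaction with a trained classifier and reports no path followed from it at a DFT level; ours, on the data set's geometries, are the bond orders and charges, at B3LYP-D3(BJ)/def2-SVP. The calculation gives a barrier of 81.9 kcal/mol in electronic energy at B3LYP-D3/TZVP in the gas phase (above the reactant as the data set optimised it on its own). Between the two sides it gives a reaction energy of 6.5 kcal/mol in electronic energy at B3LYP-D3/TZVP in the gas phase (between the molecules of the two sides, each as the data set optimised it on its own). At this level the calculation makes the exchange more uphill than the roughly thermoneutral one that was forecast. For the way back it gives a 75.4 kcal/mol reverse barrier in electronic energy at B3LYP-D3/TZVP in the gas phase (above the product as the data set optimised it on its own).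

Now take the forecast item by item. On the barrier: the blind forecast of 58.0 kcal/mol for the barrier in electronic energy at B3LYP-D3/TZVP in the gas phase (above the reactant as the data set optimised it on its own) lies 23.9 kcal/mol under the calculated value. On the position of the transition state: the blind forecast that the transition state would be central holds: the transition state is central. On the new bond at C1: the blind forecast of 2.05 Å for C1-O8 at the transition state is 0.16 Å shorter than the calculated value. On the new bond at C6: the forecast of 1.95 Å for C6-O4 is 0.41 Å longer than the calculated value.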